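`C=C[C:8]([CH:6]=[CH2:5])=[O:7].C1C[CH:4]=[CH:2]1>>C=C[C:8]1=[CH:6][CH2:5][C@H:2]2CC[C@H:4]2[O:7]1`

`C1CC1[C:8]([CH:6]=[CH2:5])=[O:7].C1C[CH:4]=[CH:2]1>>C1CC1[C:8]1=[CH:6][CH2:5][C@H:2]2CC[C@H:4]2[O:7]1`

As drawn, from left to right, either reaction is a hetero-Diels-Alder reaction of a heterodiene with an alkene.

The two structures differ in one group, the one on C8: a vinyl group in the vinyl member, a cyclopropyl group in the cyclopropyl member. C8 is a carbonyl carbon, double-bonded to O7 and bonded to C6, and C6 is double-bonded to the terminal methylene carbon C5. The four atoms O7, C8, C6 and C5 make up the heterodiene of each ketone; the vinyl member's ketone is divinyl ketone, the cyclopropyl member's is cyclopropyl vinyl ketone. The alkene in both members is cyclobutene, a four-membered ring whose double bond joins C2 and C4. Two bonds form: C5-C2 and O7-C4. No bond breaks as drawn. In the same step C8-O7, C5-C6 and C2-C4 each drop to a single bond, and C6-C8 rises to a double bond. The varied group sits on C8, which forms no new bond itself but is bonded directly to O7, an atom that does; the group stays intact in the product. Each product is a six-membered ring of O7, C8, C6, C5, C2 and C4, fused to the four-membered ring through C2-C4, and carries the vinyl group or the cyclopropyl group on C8.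

The level B3LYP-D3(BJ)/def2-SVP and the gas phase apply to every barrier here; both kinds of energy are computed on one set of geometries, optimised at B3LYP-D3(BJ)/def2-SVP, with the harmonic frequencies from there; either member's barrier starts from the separated molecules; at 1.0 kcal/mol or less a gap counts as too close to call; zero-point-corrected means that the zero-point energy of the harmonic vibrations is added to the electronic energy.

For the vinyl member the barrier in electronic energy is 12.0 kcal/mol, for the cyclopropyl member it is 13.7 kcal/mol; the gap is 1.7 kcal/mol, and the lower barrier is the vinyl member's.

In the zero-point-corrected energy one finds a barrier of 13.6 kcal/mol for the vinyl member and of 15.3 kcal/mol for the cyclopropyl member, a gap of 1.7 kcal/mol with the vinyl member as the lower.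

From electronic energy to the zero-point-corrected energy the vinyl member's barrier moves by +1.6 kcal/mol and the cyclopropyl member's by +1.6 kcal/mol; the gap, the cyclopropyl member's barrier less the vinyl member's, stays at +1.7 kcal/mol: unchanged to the tenth.

Among 110 counted pairs that 138 reactions of the class form, the same change of the kind of energy moves a barrier by 1.7 kcal/mol in the median and a pair's gap by 0.2 kcal/mol, sizes without sign; eight of ten gaps move by 0.2 kcal/mol or less; of the 65 pairs whose gap is called in electronic energy, the order in the zero-point-corrected energy is the same in 64, the reverse in none and too close to call in 1; the count takes in this pair too.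

For a further pair of this class, the gap in the zero-point-corrected energy is usually found within 0.2 kcal/mol of the gap in electronic energy; a barrier by itself moves by 1.7 kcal/mol in the median, at least twice as far as a gap (0.2 kcal/mol); what is counted is what the change of the kind of energy does to a pair's gap, not the error of the harmonic treatment.

This pair's own move of the gap, 0.0 kcal/mol, lies within the 0.2 kcal/mol that covers eight cases of ten; the pair's order holds: the vinyl member has the lower barrier in electronic energy and in the zero-point-corrected energy.

How often such an estimate holds was counted on some computed cases of the class; for further cases it may hold less often.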